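Look at the reaction with me, and read it from the drawing: `COC(=O)[C:1]1=[C:9](OC(C)=O)[O:4][C:10](=[O:6])[C:5]1=[O:8]>>COC(=O)[C:1]([C:9](OC(C)=O)=[O:4])=[C:5]=[O:8].[C-:10]#[O+:6]`. What sits on the reacting atoms? Start with C1, which carries the methyl ester group, its carbonyl carbon bonded straight to the ring. Its neighbour C9 carries an acetoxy group, attached through that group's single-bonded oxygen, and C9 is also bonded to the ring oxygen O4. C10 and C5 carry no group beyond their own carbonyl oxygens: O6 on C10, O8 on C5. The reactant is a five-membered ring with four carbons and one oxygen, and no ring atom bears a hydrogen. Walk round it and you meet C1, C9, O4, C10, C5, and then C1 again. C1-C9 is the carbon-carbon double bond of the ring. C5 and C10 are adjacent carbonyl carbons, and C10 is bonded to both O4 and C5.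

The step drawn here, read from left to right, is a loss of carbon monoxide from a furan-2,3-dione to an alpha-oxoketene.

What has to happen to the bonds? C10 has two ring bonds, O4-C10 and C10-C5, and both break in the same step. No bond forms between atoms that were apart in the reactant. One molecule goes in and two come out. C10 departs with O6, and C10-O6 rises to a triple bond in the diatomic product. What remains of the ring is now an open chain. Where does O4 end up? It stays on C9, and O4-C9 rises to a double bond. C9 is then a carbonyl carbon that still carries its acetoxy group. C1-C9 drops to a single bond. C5-C1 rises to a double bond, and with O8 double-bonded to C5, the atoms C1, C5 and O8 make up the ketene unit. And C1? It keeps the methyl ester group, and it now bears that group and the C9 carbonyl group beside its double bond to C5. So the drawing gives you two breaking bonds at one carbon, and a ketene carbon with two carbonyl groups attached. How far have those two bonds come at the saddle point, and where does this step stand among its like?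

A bond's progress is the share made of its change in Wiberg bond order from end to end of the path; the energies, electronic, in the gas phase, at B3LYP-D3(BJ)/def2-SVP, count from the minimum at the reactant end of the path. 21.4 kcal/mol is the barrier, +7.2 kcal/mol the reaction energy. At the saddle point O4-C10 measures 2.10 Å (bond order 0.21) and C10-C5 measures 2.03 Å (bond order 0.40). 66%: so far, on the mean, the two breaking bonds have come at the saddle point; over 328 steps of the class, computed alike, the median is 68%, and the middle eight tenths run from 66% to 74%: this step lies at the lower edge of that span, within a point of its end. Of these steps the half with a reaction energy of +19.0 kcal/mol or under has its saddle points at a median of 67%, the other half at 72%: in this class the bonds have come less far at the saddle points of the less uphill steps; this step is of the less uphill half. Three classes, computed alike and ordered by their median reaction energies, each with that median and, behind it, the median of how far the bonds have come at its saddle points: 223 steps of the kind a Curtius rearrangement: -47.6 kcal/mol, 34%; 179 steps of the kind a [4+2] cycloaddition of an alpha-oxoketene with a carbonyl compound to a 1,3-dioxin-4-one: -23.6 kcal/mol, 23%; this step's own class, 328 steps: +19.0 kcal/mol, 68%. In 77 of every 100 steps of this step's class the bond that stands in O4-C10's place is further along at the saddle point than the one in C10-C5's, in 0 the other way round; in 23 the two are level or no call can be made; in this step O4-C10 is the further along. Eight of ten or more of the steps of this step's class keep within 6 points of its median; allow for as much on a next step of the class; less far the less uphill that next step is. At the more reliable ωB97M-V/def2-TZVP the median reaction energy for the Curtius rearrangement would be about -56 kcal/mol in place of -47.6 kcal/mol.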